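How high is the barrier in this step, and how far off was a forecast made from the drawing alone?

Let us begin with what the forecaster could see. It had the structures of the step and the bond that forms, and it had no number of the calculation. So look at the same drawing: `[c:7]1([cH:5][c:6](-c2nnc(-c3ccc4c(OCCO4)c3)o2)ccc1)[N+](=O)[O-].[CH3:1]>>c1(-c2cc3OCCOc3cc2)oc([C:6]2[C@H:5]([CH3:1])[C:7]([N+](=O)[O-])=CC=C2)nn1`.

The drawing shows an attack of a small carbon radical on a ring carbon of a six-membered aromatic ring.

Read the labels with care. C1 is the methyl carbon. C5 is a ring carbon bearing hydrogen, and it sits between C6 and C7. C6 carries the oxadiazole ring, and C7 carries the nitro group. In the product C5 holds both its hydrogen and the methyl group, C1-C5 is the new bond, and C6 is drawn as the radical carbon. C6-C5 and C7-C5 each drop to a single bond.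

Now the forecaster's reasoning. The forecaster reasoned that the ring would give up part of its aromatic character, and that a strong carbon-carbon bond would offset that cost. It expected a clearly exothermic step with an early transition state. The forecaster judged the methyl radical to be close to neutral with a slight nucleophilic character, so an electron-poor ring should help it somewhat. The forecaster reasoned that the unpaired electron would reach C6 and C7, and that both groups would stabilise it. The forecaster argued that only part of this stabilisation would be felt at the saddle point. The forecaster concluded with a figure for the barrier, and it expected C1-C5 to remain long at the transition state.

Now the calculation: barriers count from the separate molecules, as gas-phase electronic energy. Both energies and geometries were obtained with a neural network potential named OrbMol v2.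

For this step the calculation gives a 5.1 kcal/mol barrier. The blind guess of 6.0 kcal/mol for the barrier turned out 0.9 kcal/mol too high. A single initial conformer stands behind the barrier.

Turn next to the geometry. Around C5 the ring shows a C6-C5 distance of 1.39 Å at the path's reactant end and C7-C5 at 1.38 Å in the path's first minimum. Next come C6-C5 at 1.41 Å at the saddle point and C7-C5 at 1.40 Å in the transition structure. The third picture holds C6-C5 at 1.50 Å at the path's end and C7-C5 at 1.49 Å in the path's last minimum. The new bond in that picture stands as C5-C1 at 1.55 Å in the path's last minimum. The step as a whole comes with a reaction energy of -22.0 kcal/mol, between the separate, relaxed molecules of the two sides.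

One length remains. The calculation returns C5-C1 at 2.24 Å at the saddle point. The guess of 2.32 Å for C5-C1 proved 0.08 Å too long. The potential was trained to match ωB97M-V with def2-TZVPD. The energy of the separated reactants was raised by four tenths of a kcal/mol, to agree with DFT on steps of this kind.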